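Both paths start from the same two molecules, the ketene `CO[C:5](C)=[C:4]=O` and the aldehyde `CCC[CH:1]=[O:3]`, and both build the same ring. In the ketene, C5 carries a methyl and a methoxy group and is doubly bonded to C4, which is doubly bonded to its own oxygen. In the aldehyde, C1 carries a propyl group and a hydrogen and is doubly bonded to O3. Two new bonds are needed: C5-C1 forms between the two carbons, and C4-O3 forms between the ketene carbon C4 and the aldehyde oxygen. In the same step, C5-C4 drops to a single bond and C1-O3 drops to a single bond. Each product holds a four-membered ring of three carbons and one oxygen, with a carbonyl group on the ring. All four of these bonds end as single bonds of that ring.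

The list of changing bonds is the same on both paths, and the fork lies in the name of the product. One reaction, `CO[C:5](C)=[C:4]=O.CCC[CH:1]=[O:3]>>CCC[C@@H:1]1[C@:5](C)(OC)[C:4](=O)[O:3]1`, leads to the cis lactone `CCC[C@H]1OC(=O)[C@@]1(C)OC`; the other, `CO[C:5](C)=[C:4]=O.CCC[CH:1]=[O:3]>>CCC[C@H:1]1[C@:5](C)(OC)[C:4](=O)[O:3]1`, leads to the trans lactone `CCC[C@@H:1]1[O:3][C:4](=O)[C@@:5]1(C)OC`. In the ring, C1 bears the propyl group and a hydrogen, and C5 bears the methyl and the methoxy group. As drawn, the two lactones share one configuration at C5 and differ in the configuration at C1.

Throughout, bond orders are Wiberg bond orders in the IAO basis, at B3LYP-D3(BJ)/def2-SVP. Three questions then stand open for the two paths. How far have the changing bonds come at each transition state? How high is each barrier? And what sets the two transition states apart?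

Each path runs from the two molecules to its own saddle point, where C5 meets C1 and C4 meets O3. The position of that saddle point along the path comes first. The transition state is early in both paths. Next come the heights of the two saddle points. What follows is electronic energy at ωB97M-V/def2-TZVP on geometries from B3LYP-D3(BJ)/def2-SVP in the gas phase wherever nothing else is named, with each barrier counted from the separated molecules. For the two paths, the barrier in electronic energy above the separated molecules at ωB97M-V/def2-TZVP//B3LYP-D3(BJ)/def2-SVP in the gas phase on the trans lactone path, 15.4 kcal/mol, and that on the cis lactone path, 16.1 kcal/mol, are about the same. As a gap, the barrier in electronic energy above the separated molecules at ωB97M-V/def2-TZVP//B3LYP-D3(BJ)/def2-SVP in the gas phase of the cis lactone path and that of the trans lactone path lie 0.7 kcal/mol apart, which counts as about the same. On the choice between the two, the trans lactone path and the cis lactone path lie too close to name a winner.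

What marks the two saddle points off from each other in their forming bonds? For the geometry at these points, the two paths are about the same in the C5-C1 distance, the C4-O3 distance, the mean share of their change in bond order that the two forming bonds have made and the synchronicity, all at the transition state.

Each path ends at its lactone, with the two new bonds in the ring. How much energy lies between the starting pair and each lactone? For the two products, the reaction energy in electronic energy between the separate, relaxed molecules of the two sides at ωB97M-V/def2-TZVP//B3LYP-D3(BJ)/def2-SVP in the gas phase on the trans lactone path, -43.3 kcal/mol, and that on the cis lactone path, -44.0 kcal/mol, are about the same. One last comparison returns to the two saddle points. On the optimised geometries themselves, the barrier in electronic energy above the separated molecules at B3LYP-D3(BJ)/def2-SVP in the gas phase on the trans lactone path, 10.9 kcal/mol, and that on the cis lactone path, 11.2 kcal/mol, are about the same.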